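Student: In `N#C[C:6](=[CH2:3])[CH2:5][CH2:8][C:9](C#N)=[CH2:2]>>N#C[C:6]([CH2:3][CH2:2][C:9](C#N)=[CH2:8])=[CH2:5]`, which bonds change, and how far apart do the barriers of this step lie in two kinds of calculation?

Tutor: C3-C2 has to form and C5-C8 has to break. The step drawn here, read from left to right, is a Cope rearrangement.

Start with the reactant. It is an open chain of six carbon atoms, and the labels run along it in the order C3, C6, C5, C8, C9, C2. Each end of the chain carries a double bond: one joins C3 to C6, the other joins C9 to C2. C3 and C2 are the terminal methylene carbons, each bearing two hydrogens. C6 and C9 are the inner carbons of those double bonds, and each of them bears one cyano group. C5 and C8 are the two methylene groups in the middle of the chain, joined to each other by the single bond that breaks. The carbon-nitrogen triple bonds of the cyano groups stand unchanged on both sides.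

Now the double bonds. C3-C6 drops to a single bond, and C9-C2 drops to a single bond. C6-C5 rises to a double bond, and C8-C9 rises to a double bond. In the transition state the reacting atoms C3, C6, C5, C8, C9 and C2 form a ring of six atoms, in the shape of a boat.

New in the product is the single bond C3-C2, now in the middle of the chain, and C5 and C8 are now the terminal methylene carbons. Read apart from its labels, the product is the same compound as the reactant.

Barriers from the reactant at its lowest located minimum, in electronic energy, in the gas phase, on geometries optimised at B3LYP-D3(BJ)/def2-SVP. 41.7 kcal/mol at B3LYP/def2-SVP, 39.9 kcal/mol at B3LYP-D3(BJ)/def2-SVP: this step's barrier moves by -1.8 kcal/mol between the two. Of its class 506 steps are computed alike: for them that move has a median of -2.6 kcal/mol, and eight of ten lie between -5.0 kcal/mol and -1.6 kcal/mol: this step lies inside that span. In eight of ten or more of these steps the class's median, added to the barrier at B3LYP/def2-SVP, gave the barrier at B3LYP-D3(BJ)/def2-SVP to within 2.4 kcal/mol: on a next step of the class computed alike allow for that much. This step's own sum, 39.1 kcal/mol, misses its barrier at B3LYP-D3(BJ)/def2-SVP by 0.8 kcal/mol: within the allowance.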